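Start with what you can read off the drawing. Take this reaction: `[CH3:9][OH:6].C1COC([C:1](C2CC2)=[O:3])O1>>[CH2:9]=[O:6].C1COC([C@H:1](C2CC2)[OH:3])O1`. The carbonyl carbon C1 carries a cyclopropyl ring and a 1,3-dioxolan-2-yl group, and the partner is methanol. In the second member the ketone is `[O:3]=[C:1](c1ccc(F)cc1)C1CC1`: the cyclopropyl ring stays on C1, and a 4-fluorophenyl group stands where the 1,3-dioxolan-2-yl group stood. Where does the change sit? Directly on C1, an atom that forms a new bond. What has to happen? H9-C1 forms and H9-C9 breaks; H6-O3 forms and O6-H6 breaks. Methanol ends as formaldehyde, `C=O`, and the ketone as a secondary alcohol.

What would you expect from that drawing? The forecaster reasoned that the 4-fluorophenyl group would conjugate with the carbonyl and stabilise the ketone. It argued that this stabilisation would be largely forfeited as C1 pyramidalised. The forecaster thought that the two oxygens of the 1,3-dioxolan-2-yl group would withdraw electron density and make C1 more electrophilic. It reasoned that both effects would point the same way. The forecaster concluded that the 1,3-dioxolan-2-yl member would have the lower barrier. It also guessed the size of the gap between the two.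

Energies come in here: barriers are counted from the separated molecules; unless something else is named they are given in electronic energy, in the gas phase, at ωB97M-V/def2-TZVP//B3LYP-D3(BJ)/def2-SVP. On the order of the pair, the blind forecast that the 1,3-dioxolan-2-yl member would have the lower barrier holds: the barrier in electronic energy above the separated molecules at ωB97M-V/def2-TZVP//B3LYP-D3(BJ)/def2-SVP in the gas phase for the 1,3-dioxolan-2-yl member, 29.1 kcal/mol, is lower than that for the 4-fluorophenyl member, 34.5 kcal/mol. The blind forecast of 4.0 kcal/mol for the gap by which the 1,3-dioxolan-2-yl member would lie below the other, both barriers taken in electronic energy above the separated molecules at ωB97M-V/def2-TZVP//B3LYP-D3(BJ)/def2-SVP in the gas phase, came out 1.4 kcal/mol too small, which counts as a hit. In the calculation, the barrier in electronic energy above the separated molecules at ωB97M-V/def2-TZVP//B3LYP-D3(BJ)/def2-SVP in the gas phase of the 1,3-dioxolan-2-yl member lies 5.4 kcal/mol below that of the 4-fluorophenyl member.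

Now turn to the transition states, one bond at a time. The charges are IAO charges and the bond orders are of Wiberg's kind, in the IAO basis, at B3LYP-D3(BJ)/def2-SVP. The group stands on C1. The bonds to ask about next are H9-C1 and H9-C9, the two that carry H9 across. The two members are about the same in the share of its change in bond order that H9-C1 has made, the share of its change in bond order that H9-C9 has made, the charge on H9, the charge on C9, the charge on O6, the charge on H6 and the charge on O3, all at the transition state. Within each member, at the transition state of the 4-fluorophenyl member, H9-C9 and H9-C1 are about equally far along, and H9-C9 and H9-C1 are about equally far along at the transition state of the 1,3-dioxolan-2-yl member.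

Then H6, moving between O6 and O3: how far has each of its bonds come? The share of its change in bond order that H6-O3 has made at the transition state of the 1,3-dioxolan-2-yl member, 55%, is smaller than that at the transition state of the 4-fluorophenyl member, 63%. For the bond that H6 leaves, the share of its change in bond order that O6-H6 has made at the transition state of the 4-fluorophenyl member, 62%, is larger than that at the transition state of the 1,3-dioxolan-2-yl member, 55%. How evenly do these two change? At the transition state of the 4-fluorophenyl member, H6-O3 and O6-H6 are about equally far along, and at the transition state of the 1,3-dioxolan-2-yl member, H6-O3 and O6-H6 are about equally far along. And how does the hydrogen leaving O6 stand beside the one arriving at C1? At the transition state of the 1,3-dioxolan-2-yl member, O6-H6 and H9-C1 are about equally far along.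

What about C1 itself, the atom that carries the group? The charge on C1 at the transition state of the 4-fluorophenyl member, 0.26 e, is more positive than that at the transition state of the 1,3-dioxolan-2-yl member, 0.23 e. Where on the path do the saddle points sit? The transition state is central in both members. Where does the step end? The reaction energy in electronic energy between the separate, relaxed molecules of the two sides at ωB97M-V/def2-TZVP//B3LYP-D3(BJ)/def2-SVP in the gas phase for the 4-fluorophenyl member, 12.5 kcal/mol, is higher than that for the 1,3-dioxolan-2-yl member, 6.0 kcal/mol. And at the level of the geometries themselves? The barrier in electronic energy above the separated molecules at B3LYP-D3(BJ)/def2-SVP in the gas phase for the 1,3-dioxolan-2-yl member, 19.5 kcal/mol, is lower than that for the 4-fluorophenyl member, 25.7 kcal/mol.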